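Notes to self on `C=[N:7][C:8](=O)[O:2][CH3:6]>>C=[N:7][CH3:6].O=[C:8]=[O:2]`. Start with what is drawn. In `C=[N:7][C:8](=O)[O:2][CH3:6]` the imine nitrogen N7 carries a methylene group by a double bond on one side and the carbonyl carbon C8 on the other. C8 holds a carbonyl oxygen and the ester oxygen O2, and O2 bears the methyl carbon C6. So the chain of interest is N7, C8, O2, C6, with the methyl group at one end and the nitrogen at the other.

The products are `C=[N:7][CH3:6]` and `O=[C:8]=[O:2]`. Reading the two sides against each other: C6-N7 forms, C6-O2 breaks, C8-N7 breaks, and C8-O2 rises to a double bond. The methyl group is handed from oxygen to nitrogen while carbon dioxide is released. At the saddle point the reacting atoms N7, C8, O2 and C6 form a ring of four atoms.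

Bookkeeping for the energies. The saddle point and the minima on both sides were optimised once, at B3LYP-D3(BJ)/def2-SVP, and every other level is a single point on those structures. The convention for what comes next: the level is B3LYP-D3(BJ)/def2-SVP in the gas phase and the energies are given in electronic energy, unless something else is named; a barrier is counted from the minimum at the reactant end of the path.

Questions I want answered. How high is the barrier for this methyl transfer at the geometry's own level? What does each of the other levels give for it? How far does the number differ from level to level?

The geometry's own level yields a barrier of 58.7 kcal/mol in electronic energy above the minimum at the reactant end of the path at B3LYP-D3(BJ)/def2-SVP in the gas phase. Leaving out the dispersion term, I get a barrier of 59.3 kcal/mol in electronic energy above the minimum at the reactant end of the path at B3LYP/def2-SVP//B3LYP-D3(BJ)/def2-SVP in the gas phase. Next in line is a barrier of 65.0 kcal/mol in electronic energy above the minimum at the reactant end of the path at M06-2X/def2-TZVP//B3LYP-D3(BJ)/def2-SVP in the gas phase. The remaining single point comes out as a barrier of 61.2 kcal/mol in electronic energy above the minimum at the reactant end of the path at ωB97M-V/def2-TZVP//B3LYP-D3(BJ)/def2-SVP in the gas phase.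

Now the reaction energies, same order of levels. The starting value is a reaction energy in electronic energy between the minima at the two ends of the path at B3LYP-D3(BJ)/def2-SVP in the gas phase that comes to -19.1 kcal/mol. Then comes a reaction energy in electronic energy between the minima at the two ends of the path at B3LYP/def2-SVP//B3LYP-D3(BJ)/def2-SVP in the gas phase that comes to -19.7 kcal/mol. After that there is a reaction energy in electronic energy between the minima at the two ends of the path at M06-2X/def2-TZVP//B3LYP-D3(BJ)/def2-SVP in the gas phase that comes to -18.0 kcal/mol. The list closes with a reaction energy in electronic energy between the minima at the two ends of the path at ωB97M-V/def2-TZVP//B3LYP-D3(BJ)/def2-SVP in the gas phase that comes to -19.2 kcal/mol.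

Finally the shifts of the barrier against the geometry's own level, again in that order. Going from B3LYP-D3(BJ)/def2-SVP to B3LYP/def2-SVP//B3LYP-D3(BJ)/def2-SVP, in electronic energy in the gas phase, moves the barrier, counted from the minimum at the reactant end of the path, by 0.7 kcal/mol, which counts as about the same. Going from B3LYP-D3(BJ)/def2-SVP to M06-2X/def2-TZVP//B3LYP-D3(BJ)/def2-SVP, in electronic energy in the gas phase, raises the barrier, counted from the minimum at the reactant end of the path, by 6.4 kcal/mol. Going from B3LYP-D3(BJ)/def2-SVP to ωB97M-V/def2-TZVP//B3LYP-D3(BJ)/def2-SVP, in electronic energy in the gas phase, raises the barrier, counted from the minimum at the reactant end of the path, by 2.6 kcal/mol.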